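`CC(C)[C:1]#[N+:8][O-:7].OC[C:9]#[CH:3]`

Which carbon of the triple bond in `OC[C:9]#[CH:3]` bonds to O7 of `CC(C)[C:1]#[N+:8][O-:7]` on the computed path with the lower barrier? Nothing can be weighed until the drawings are read. The molecule with the isopropyl group has C1 joined to N8 and N8 joined to O7, with a formal positive charge on N8 and a formal negative charge on O7. The alkyne has two distinct ends: C9 carries the hydroxymethyl group, and C3 carries a hydrogen. C1 and O7 each need a new partner, and two carbons are on offer, so there are exactly two ways to pair them.

One pairing is drawn as `CC(C)[C:1]#[N+:8][O-:7].OC[C:9]#[CH:3]>>CC(C)[c:1]1[n:8][o:7][c:9](CO)[cH:3]1`. Here C1-C3 forms and O7-C9 forms, giving `CC(C)c1cc(CO)on1`; this is the substituted carbon at oxygen path. The other pairing is drawn as `CC(C)[C:1]#[N+:8][O-:7].OC[C:9]#[CH:3]>>CC(C)[c:1]1[n:8][o:7][cH:3][c:9]1CO`. Here C1-C9 forms and O7-C3 forms, giving `CC(C)[c:1]1[n:8][o:7][cH:3][c:9]1CO`; this is the substituted carbon at carbon path. Each product is a ring of five atoms: C1, N8, O7, C3 and C9. The two paths share their starting molecules and part over which carbon meets which end.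

Three things have to be known before anyone can answer. What separates the reacting atoms at each transition state? What barrier does each path have? And what charges stand on the atoms that meet?

Start with the distances. On both paths the reacting atoms of the transition state form a ring of five atoms. One optimised saddle point has C1-C3 at 2.14 Å and O7-C9 at 2.52 Å at the transition state of the substituted carbon at oxygen path. The other has C1-C9 at 2.24 Å and O7-C3 at 2.28 Å at the transition state of the substituted carbon at carbon path. Distances alone leave a sceptic wanting a second measure of progress. For what comes next, bond orders are Wiberg bond orders in the IAO basis and charges are IAO charges, at B3LYP-D3(BJ)/def2-SVP. How do the two new bonds compare on one of these paths? The calculation finds that at the transition state of the substituted carbon at carbon path, C1-C9 and O7-C3 are about equally far along. And where does each saddle point stand between the start and the product? In the calculation, the transition state is early in both paths.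

Now the height of each climb. Here the level is ωB97M-V/def2-TZVP//B3LYP-D3(BJ)/def2-SVP in the gas phase, energies are told in electronic energy and a barrier is measured from the separated molecules, save where something else is named. Set side by side, from the substituted carbon at carbon path to the substituted carbon at oxygen path the barrier in electronic energy above the separated molecules at ωB97M-V/def2-TZVP//B3LYP-D3(BJ)/def2-SVP in the gas phase goes down by 2.9 kcal/mol, from 13.6 kcal/mol to 10.7 kcal/mol. On these computed barriers, the substituted carbon at oxygen path is favoured over the substituted carbon at carbon path, of the paths computed. A careful reader asks next what the energies of the geometry calculation itself give: the barrier in electronic energy above the separated molecules at B3LYP-D3(BJ)/def2-SVP in the gas phase on the substituted carbon at oxygen path, 4.9 kcal/mol, is lower than that on the substituted carbon at carbon path, 7.9 kcal/mol. And the two products? Here the reaction energy in electronic energy between the separate, relaxed molecules of the two sides at ωB97M-V/def2-TZVP//B3LYP-D3(BJ)/def2-SVP in the gas phase on the substituted carbon at carbon path, -84.1 kcal/mol, is higher than that on the substituted carbon at oxygen path, -85.7 kcal/mol.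

That leaves the atoms that meet. What stands on the two alkyne carbons? One saddle point has a charge of -0.25 e on C3 at the transition state of the substituted carbon at oxygen path and a charge of 0.00 e on C9. The other has a charge of -0.10 e on C9 at the transition state of the substituted carbon at carbon path and a charge of -0.17 e on C3. Then the two ends of the other molecule have to be checked, beginning with the carbon end: the charge on C1 at the transition state of the substituted carbon at oxygen path, 0.06 e, is more positive than that at the transition state of the substituted carbon at carbon path, 0.03 e. At the oxygen end, the charge on O7 at the transition state of the substituted carbon at carbon path, -0.32 e, is more positive than that at the transition state of the substituted carbon at oxygen path, -0.36 e. Does the charge on O7 go along with the barrier here? In this pair the lower barrier in electronic energy above the separated molecules at ωB97M-V/def2-TZVP//B3LYP-D3(BJ)/def2-SVP in the gas phase goes with the more negative charge on O7 at the transition state.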